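In the reactant of `N#C[C:4]1=[C:6](c2ccc([N+](=O)[O-])cc2)[C@H:7]2O[C@@H:8]1[CH:9]=[CH:3]2>>N#C[C:4]#[C:6]c1ccc([N+](=O)[O-])cc1.o1[cH:7][cH:3][cH:9][cH:8]1`, a cyano group sits on C4 and a nitrophenyl group on C6, the two carbons of one ring double bond. The ring oxygen bridges C7 and C8. C7 also bonds to C3 and C8 to C9, the two carbons of the second ring double bond. The step drawn here, read from left to right, is a retro-Diels-Alder loss of an alkyne from a 7-oxanorbornadiene to a furan. As drawn, C7-C6 and C8-C4 break, and the five-membered ring holding the oxygen leaves as the furan `c1ccoc1`, beside the alkyne `N#CC#Cc1ccc([N+](=O)[O-])cc1`.

From these structures, the fragmentation should cost energy overall. The forecaster reasoned that the regained furan ring and the conjugation of the linear alkyne would offset the exchange of two sigma bonds for two pi bonds. The forecaster expected the breaking bonds to weaken as they stretched, and it thought the polarizing substituents would lower the transition state.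

What follows is electronic energy at ωB97M-V/def2-TZVP on geometries from B3LYP-D3(BJ)/def2-SVP in the gas phase wherever nothing else is named, with each barrier counted from the reactant at its lowest located minimum. The first question is how high the saddle point stands, and the calculation gives a barrier in electronic energy above the reactant at its lowest located minimum at ωB97M-V/def2-TZVP//B3LYP-D3(BJ)/def2-SVP in the gas phase that comes to 40.0 kcal/mol. The blind forecast of 30.0 kcal/mol for the barrier in electronic energy above the reactant at its lowest located minimum at ωB97M-V/def2-TZVP//B3LYP-D3(BJ)/def2-SVP in the gas phase was 10.0 kcal/mol too low.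

The same saddle point can be quoted in other kinds of energy. With zero-point energy included, the step has a barrier in electronic energy with zero-point energy above the reactant at its lowest located minimum at ωB97M-V/def2-TZVP//B3LYP-D3(BJ)/def2-SVP in the gas phase that comes to 37.6 kcal/mol. Its enthalpy profile shows a barrier in enthalpy above the reactant at its lowest located minimum at ωB97M-V/def2-TZVP//B3LYP-D3(BJ)/def2-SVP in the gas phase that comes to 38.2 kcal/mol. Its free-energy profile shows a barrier in free energy (harmonic, 1 atm) above the reactant at its lowest located minimum at ωB97M-V/def2-TZVP//B3LYP-D3(BJ)/def2-SVP in the gas phase that comes to 36.2 kcal/mol. With the low modes treated after Grimme, the step has a barrier in free energy (low modes after Grimme, 1 atm) above the reactant at its lowest located minimum at ωB97M-V/def2-TZVP//B3LYP-D3(BJ)/def2-SVP in the gas phase that comes to 36.7 kcal/mol. The standard state of a free energy for dissolved species is the reference concentration, a fixed amount of substance per volume, at which each species is counted. On that footing, the step has a barrier in free energy (harmonic, 1 M) above the reactant at its lowest located minimum at ωB97M-V/def2-TZVP//B3LYP-D3(BJ)/def2-SVP in the gas phase that comes to 36.2 kcal/mol. The low-mode treatment then gives a barrier in free energy (low modes after Grimme, 1 M) above the reactant at its lowest located minimum at ωB97M-V/def2-TZVP//B3LYP-D3(BJ)/def2-SVP in the gas phase that comes to 36.7 kcal/mol.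

The geometries can also stay fixed while the level of theory changes. With the saddle point and the minima on both sides kept as optimised at B3LYP-D3(BJ)/def2-SVP, the barrier in electronic energy above the reactant at its lowest located minimum in the gas phase comes to 33.4 kcal/mol at B3LYP-D3(BJ)/def2-SVP, 33.5 kcal/mol at B3LYP/6-31G(d), 38.8 kcal/mol at PBE0-D3(BJ)/def2-SVP and 40.0 kcal/mol at ωB97M-V/def2-TZVP. Going from B3LYP-D3(BJ)/def2-SVP to B3LYP/6-31G(d)//B3LYP-D3(BJ)/def2-SVP, in electronic energy in the gas phase, moves the barrier, counted from the reactant at its lowest located minimum, by 0.0 kcal/mol, which counts as about the same. Going from B3LYP-D3(BJ)/def2-SVP to PBE0-D3(BJ)/def2-SVP//B3LYP-D3(BJ)/def2-SVP, in electronic energy in the gas phase, raises the barrier, counted from the reactant at its lowest located minimum, by 5.4 kcal/mol.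

Continuum solvent models come last. First, going from the gas phase to a conductor-like polarizable continuum model of acetonitrile at B3LYP-D3(BJ)/def2-SVP, in electronic energy, moves the barrier, counted from the reactant at its lowest located minimum, by 0.6 kcal/mol, which counts as about the same. Next, going from the gas phase to the SMD (solvation model based on density) continuum model of acetonitrile at B3LYP-D3(BJ)/def2-SVP, in electronic energy, moves the barrier, counted from the reactant at its lowest located minimum, by 0.1 kcal/mol, which counts as about the same. Then, going from the gas phase to a conductor-like polarizable continuum model of toluene at B3LYP-D3(BJ)/def2-SVP, in electronic energy, moves the barrier, counted from the reactant at its lowest located minimum, by 0.2 kcal/mol, which counts as about the same. Finally, going from the gas phase to the SMD (solvation model based on density) continuum model of toluene at B3LYP-D3(BJ)/def2-SVP, in electronic energy, moves the barrier, counted from the reactant at its lowest located minimum, by 0.2 kcal/mol, which counts as about the same.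

The step leads on to its products. The path has a reaction energy in electronic energy between the minima at the two ends of the path at ωB97M-V/def2-TZVP//B3LYP-D3(BJ)/def2-SVP in the gas phase that comes to 13.7 kcal/mol. It also has a reaction energy in electronic energy between the minima at the two ends of the path at B3LYP-D3(BJ)/def2-SVP in the gas phase that comes to 7.7 kcal/mol. The step then shows a reaction energy in electronic energy between the separate, relaxed molecules of the two sides at ωB97M-V/def2-TZVP//B3LYP-D3(BJ)/def2-SVP in the gas phase that comes to 18.5 kcal/mol. On the energy of the whole step, the blind forecast of 8.0 kcal/mol for the reaction energy in electronic energy between the separate, relaxed molecules of the two sides at ωB97M-V/def2-TZVP//B3LYP-D3(BJ)/def2-SVP in the gas phase was 10.5 kcal/mol too low.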